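Student: How high is the barrier of this step, and which of the numbers people quote is the barrier?

Tutor: Start with what sits on the reacting atoms in `O=[C:8]=[C:5](C1OCCO1)/[CH:1]=[CH:4]\[CH:2]=[CH2:9]>>O=[C:8]1[CH2:9][CH:2]=[CH:4][CH:1]=[C:5]1C1OCCO1`. C5 carries the acetal ring with its two oxygens. C8 beside it is the ketene carbon, double-bonded to the oxygen. C9 is a bare methylene end, and C1, C4 and C2 each carry one hydrogen. C8-C9 forms. C5-C1 rises to a double bond, and C4-C2 rises to a double bond. C8-C5 drops to a single bond, C1-C4 drops to a single bond, and C2-C9 drops to a single bond. The product as drawn holds a six-membered ring of carbon atoms with a ketone group in it.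

As drawn, from left to right, this step is a six-electron ring closure of a dienylketene to a cyclohexa-2,4-dienone.

Before any number comes in, take the blind forecast. The forecaster reasoned that C8 would be electrophilic and would meet C9 with its in-plane orbital. The forecaster expected the ketene oxygen to take up electron density during bond formation, and that should lower the barrier. The forecaster assumed that the lowest conformer would have the vinyl end rotated away, and that this cost should be folded into the barrier. The forecaster argued that a new sigma bond and the turn of the energy-rich ketene into a conjugated ketone should make the step clearly downhill. It reasoned that the conjugation lost from the open triene would keep the gain from being enormous.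

Now to your question. One saddle point can be quoted as several numbers, all correct, and each number needs its kind of energy, its zero, its level and its medium. Unless something else is named, an energy here is an electronic energy at ωB97M-V/def2-TZVP on geometries from B3LYP-D3(BJ)/def2-SVP in the gas phase, and a barrier is counted from the reactant at its lowest located minimum.

On that footing, the step faces a 13.7 kcal/mol barrier in electronic energy above the reactant at its lowest located minimum at ωB97M-V/def2-TZVP//B3LYP-D3(BJ)/def2-SVP in the gas phase. The blind forecast of 12.0 kcal/mol for the barrier in electronic energy above the reactant at its lowest located minimum at ωB97M-V/def2-TZVP//B3LYP-D3(BJ)/def2-SVP in the gas phase came out 1.7 kcal/mol too low, which counts as a hit.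

Now keep the structures and vary the level. The barrier in electronic energy above the reactant at its lowest located minimum in the gas phase, always with the saddle point and the minima on both sides as optimised at B3LYP-D3(BJ)/def2-SVP, comes to 11.4 kcal/mol at B3LYP-D3(BJ)/def2-SVP, 10.8 kcal/mol at B3LYP-D3(BJ)/6-31G(d), 10.5 kcal/mol at PBE0-D3(BJ)/def2-SVP, 11.0 kcal/mol at PBE0-D3(BJ)/def2-TZVP and 13.7 kcal/mol at ωB97M-V/def2-TZVP. Take the shifts one at a time. Going from B3LYP-D3(BJ)/def2-SVP to B3LYP-D3(BJ)/6-31G(d)//B3LYP-D3(BJ)/def2-SVP, in electronic energy in the gas phase, moves the barrier, counted from the reactant at its lowest located minimum, by 0.6 kcal/mol, which counts as about the same. Next, going from B3LYP-D3(BJ)/def2-SVP to PBE0-D3(BJ)/def2-SVP//B3LYP-D3(BJ)/def2-SVP, in electronic energy in the gas phase, moves the barrier, counted from the reactant at its lowest located minimum, by 0.9 kcal/mol, which counts as about the same. The last of them is this: going from B3LYP-D3(BJ)/def2-SVP to PBE0-D3(BJ)/def2-TZVP//B3LYP-D3(BJ)/def2-SVP, in electronic energy in the gas phase, moves the barrier, counted from the reactant at its lowest located minimum, by 0.4 kcal/mol, which counts as about the same.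

Solvent models come at the end. Going from the gas phase to a conductor-like polarizable continuum model of toluene at B3LYP-D3(BJ)/def2-SVP, in electronic energy, moves the barrier, counted from the reactant at its lowest located minimum, by 0.5 kcal/mol, which counts as about the same. With the other continuum treatment of that solvent, going from the gas phase to the SMD (solvation model based on density) continuum model of toluene at B3LYP-D3(BJ)/def2-SVP, in electronic energy, moves the barrier, counted from the reactant at its lowest located minimum, by 0.8 kcal/mol, which counts as about the same. In another solvent, going from the gas phase to the SMD (solvation model based on density) continuum model of acetonitrile at B3LYP-D3(BJ)/def2-SVP, in electronic energy, lowers the barrier, counted from the reactant at its lowest located minimum, by 1.3 kcal/mol.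

Where does the step end up? The calculation arrives at a reaction energy in electronic energy between the minima at the two ends of the path at ωB97M-V/def2-TZVP//B3LYP-D3(BJ)/def2-SVP in the gas phase that comes to -30.0 kcal/mol. Beside it stands a reaction energy in electronic energy between the minima at the two ends of the path at B3LYP-D3(BJ)/def2-SVP in the gas phase that comes to -30.0 kcal/mol. The third figure is a reaction energy in electronic energy between the separate, relaxed molecules of the two sides at ωB97M-V/def2-TZVP//B3LYP-D3(BJ)/def2-SVP in the gas phase that comes to -27.6 kcal/mol. The blind forecast of -18.0 kcal/mol for the reaction energy in electronic energy between the separate, relaxed molecules of the two sides at ωB97M-V/def2-TZVP//B3LYP-D3(BJ)/def2-SVP in the gas phase came out 9.6 kcal/mol too high.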